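`CC[N:5]1[CH2:4][CH2:3][C:8]1=O>>CC[N:5]=[C:8]=O.[CH2:4]=[CH2:3]`

`O=[C:8]1[CH2:3][CH2:4][N:5]1c1ccc(Cl)cc1>>O=[C:8]=[N:5]c1ccc(Cl)cc1.[CH2:3]=[CH2:4]`

As drawn, from left to right, either reaction is a [2+2] cycloreversion of a beta-lactam to an alkene and an isocyanate.

The two reactants differ at one position, the group on the ring nitrogen N5: the ethyl member carries an ethyl group there, and the 4-chlorophenyl member carries a 4-chlorophenyl group, a benzene ring bonded to N5 with chlorine on the opposite ring carbon. Each reactant is a beta-lactam, a four-membered cyclic amide. Its ring runs from N5 to the methylene carbon C4, on to the methylene carbon C3, then to the carbonyl carbon C8, which is bonded to N5. In both members the drawing breaks the same two ring bonds, C3-C8 and C4-N5, and joins no new pair of atoms. C3-C4 rises to a double bond, and N5-C8 rises to a double bond. The varied group sits directly on a reacting atom: N5 gives up its bond to C4 and keeps its bonds to C8 and to the group. The carbonyl oxygen stays on C8, which ends with double bonds to oxygen and to N5. The products are ethylene, from C3 and C4, and an isocyanate: ethyl isocyanate from the ethyl member, 4-chlorophenyl isocyanate from the 4-chlorophenyl member.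

No structure is optimised anew in the solvent model: the geometries are the gas-phase ones; the zero of both barriers is the reactant at its lowest located minimum; all barriers here are electronic energies from one level, B3LYP-D3(BJ)/def2-SVP; a gap is called only where it is larger than 1.0 kcal/mol. In the gas phase the calculation gives 58.6 kcal/mol for the ethyl member and 58.4 kcal/mol for the 4-chlorophenyl member, a gap of 0.2 kcal/mol: too close to call. For the ethyl member the barrier in a conductor-like polarizable continuum model of acetonitrile is 60.1 kcal/mol, for the 4-chlorophenyl member it is 58.6 kcal/mol; the 4-chlorophenyl member's is the lower by 1.5 kcal/mol. From the gas phase to the conductor-like model of acetonitrile the ethyl member's barrier moves by +1.5 kcal/mol and the 4-chlorophenyl member's by +0.2 kcal/mol; the gap between the two, counted as the 4-chlorophenyl member's barrier less the ethyl member's, changes from -0.2 kcal/mol to -1.5 kcal/mol, by 1.3 kcal/mol. For the 41 pairs counted in this class, which 32 reactions make up, a barrier's move has a median size of 0.7 kcal/mol, a gap's move one of 0.9 kcal/mol, and eight of ten gaps move by no more than 1.3 kcal/mol; taken over the 12 pairs whose gap is called in the gas phase: the same order in the conductor-like model of acetonitrile in 12, the other order in none, too close to call in none; this pair is among those counted. Should a further pair of this class come up, the gap in the conductor-like model of acetonitrile is estimated as the gap in the gas phase, plus or minus 1.3 kcal/mol in eight cases of ten; a barrier by itself moves by 0.7 kcal/mol in the median, no further than a gap (0.9 kcal/mol); how true the continuum model is lies outside these numbers. With 1.3 kcal/mol, the move of this pair's gap lies within the allowance of 1.3 kcal/mol; in the gas phase the two are too close to call; in the conductor-like model of acetonitrile the 4-chlorophenyl member has the lower barrier.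

How often such an estimate holds was counted on some computed cases of the class; for further cases it may hold less often.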